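`N#CC/[CH:5]=[S+:9]/[O-:2].FC(F)(F)[C:1]#[C:4]C(F)(F)F`

On the board, C5 carries a hydrogen and a cyanomethyl group and is doubly bonded to S9. S9 carries O2, with the positive formal charge on S9 and the negative one on O2. C1 and C4 are the two ends of a triple bond, and each carries a trifluoromethyl group. Let us write the whole change out: `N#CC/[CH:5]=[S+:9]/[O-:2].FC(F)(F)[C:1]#[C:4]C(F)(F)F>>N#CC[C@H:5]1[S:9][O:2][C:4](C(F)(F)F)=[C:1]1C(F)(F)F`. As drawn, from left to right, this step is a 1,3-dipolar cycloaddition of a sulfine (a thiocarbonyl oxide) to an alkyne.

Reading across the arrow, C5-C1 and O2-C4 are new bonds. C5-S9 drops to a single bond, and C1-C4 drops to a double bond. The product is a ring of five atoms, C5, S9, O2, C4 and C1, with the cyanomethyl group on C5.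

We want a number for the saddle point between these two ends, and that takes some care. How high is it? From where do we count? How far does it move when we change the level of theory or surround the molecules with a solvent?

Before any energy goes on the board, we fix the convention: the level is ωB97M-V/def2-TZVP//B3LYP-D3(BJ)/def2-SVP in the gas phase and the energies are given in electronic energy, unless something else is named; a barrier is counted from the separated molecules. On that count, the saddle point carries a 14.1 kcal/mol barrier in electronic energy above the separated molecules at ωB97M-V/def2-TZVP//B3LYP-D3(BJ)/def2-SVP in the gas phase.

Let us now move the start of the count: the same saddle point carries a 19.1 kcal/mol barrier in electronic energy above the complex of the two partners at ωB97M-V/def2-TZVP//B3LYP-D3(BJ)/def2-SVP in the gas phase. How far apart do the two zeros lie on the level that produced the geometries? Counted from the complex of the two partners the barrier in electronic energy at B3LYP-D3(BJ)/def2-SVP in the gas phase is 8.5 kcal/mol higher than counted from the separated molecules. The depth of the complex is no sharp number here: in a double-zeta basis close partners borrow each other's basis functions, and that lowers both the complex and the transition state by a few kcal/mol against the separated molecules.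

Now we hold the geometries fixed and change the way the energy is evaluated. Keeping the structures of the saddle point and of the minima on both sides as B3LYP-D3(BJ)/def2-SVP gave them, the barrier in electronic energy above the separated molecules in the gas phase is 3.8 kcal/mol at B3LYP-D3(BJ)/def2-SVP, 12.9 kcal/mol at B3LYP-D3(BJ)/def2-TZVP, 3.6 kcal/mol at PBE0-D3(BJ)/def2-SVP and 14.1 kcal/mol at ωB97M-V/def2-TZVP. We take the basis set first, and going from B3LYP-D3(BJ)/def2-SVP to B3LYP-D3(BJ)/def2-TZVP//B3LYP-D3(BJ)/def2-SVP, in electronic energy in the gas phase, raises the barrier, counted from the separated molecules, by 9.1 kcal/mol. Then comes the functional: going from B3LYP-D3(BJ)/def2-SVP to PBE0-D3(BJ)/def2-SVP//B3LYP-D3(BJ)/def2-SVP, in electronic energy in the gas phase, moves the barrier, counted from the separated molecules, by 0.2 kcal/mol, which counts as about the same.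

Last comes a continuum around the molecules, with two models for each of two solvents. Going from the gas phase to a conductor-like polarizable continuum model of acetonitrile at B3LYP-D3(BJ)/def2-SVP, in electronic energy, raises the barrier, counted from the separated molecules, by 2.0 kcal/mol, and going from the gas phase to the SMD (solvation model based on density) continuum model of acetonitrile at B3LYP-D3(BJ)/def2-SVP, in electronic energy, raises the barrier, counted from the separated molecules, by 1.5 kcal/mol. Then the other solvent: going from the gas phase to a conductor-like polarizable continuum model of toluene at B3LYP-D3(BJ)/def2-SVP, in electronic energy, raises the barrier, counted from the separated molecules, by 1.1 kcal/mol, and going from the gas phase to the SMD (solvation model based on density) continuum model of toluene at B3LYP-D3(BJ)/def2-SVP, in electronic energy, raises the barrier, counted from the separated molecules, by 1.3 kcal/mol.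

Where does the step lead? The ring closure comes with a reaction energy of -56.6 kcal/mol in electronic energy between the minima at the two ends of the path at ωB97M-V/def2-TZVP//B3LYP-D3(BJ)/def2-SVP in the gas phase. The same path carries a reaction energy of -65.8 kcal/mol in electronic energy between the minima at the two ends of the path at B3LYP-D3(BJ)/def2-SVP in the gas phase.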